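What sits on the reacting atoms? The reaction as drawn is `N#CC[N:3]=[N+:1]=[N-:5].COC(C[C:4]#[CH:2])OC>>COC(C[c:4]1[n:5][n:1][n:3](CC#N)[cH:2]1)OC`. In the azide `N#CC[N:3]=[N+:1]=[N-:5]`, the chain runs N3, N1, N5; a cyanomethyl group sits on N3, and N5 is the open end. In the alkyne `[CH:2]#[C:4]CC(OC)OC`, C2 bears a hydrogen and C4 bears a methylene group attached to a carbon with two methoxy groups.

Which bonds have to form? There are two: N3-C2 forms, and N5-C4 forms. The product carries a five-membered ring of three nitrogens and two carbons, with the cyanomethyl group on a ring nitrogen and the side chain on a ring carbon.

The step drawn here, read from left to right, is a 1,3-dipolar cycloaddition of an azide to an alkyne.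

What might one expect from these structures alone? The forecaster reasoned that the cyano group would pull electron density from the azide and help a little. It expected the side chain on C4 to leave the triple bond close to an unactivated one. The forecaster judged that the barrier should come out slightly under the ordinary value for an alkyl azide with an alkyl alkyne. That barrier was expected to arise from bending the azide and distorting the alkyne. The forecaster reasoned that new bonds and a new ring would replace one pi bond of each partner. It expected a strongly exothermic step.

How high is the barrier? From here on, unless the sentence names something else, read every energy as electronic energy at ωB97M-V/def2-TZVP on geometries from B3LYP-D3(BJ)/def2-SVP in the gas phase and every barrier as measured from the separated molecules. The calculation gives a barrier of 18.6 kcal/mol in electronic energy above the separated molecules at ωB97M-V/def2-TZVP//B3LYP-D3(BJ)/def2-SVP in the gas phase. The blind forecast of 24.0 kcal/mol for the barrier in electronic energy above the separated molecules at ωB97M-V/def2-TZVP//B3LYP-D3(BJ)/def2-SVP in the gas phase was 5.4 kcal/mol too high.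

How far does this number move with the level? The barrier in electronic energy above the separated molecules in the gas phase, always with the saddle point and the minima on both sides as optimised at B3LYP-D3(BJ)/def2-SVP, comes to 12.9 kcal/mol at B3LYP-D3(BJ)/def2-SVP, 17.0 kcal/mol at ωB97X-D/def2-SVP, 20.7 kcal/mol at ωB97X-D/def2-TZVP and 18.6 kcal/mol at ωB97M-V/def2-TZVP.

What does each change add to the figure from the geometry's own level? In electronic energy in the gas phase, the change from B3LYP-D3(BJ)/def2-SVP to ωB97X-D/def2-SVP//B3LYP-D3(BJ)/def2-SVP raises the barrier, counted from the separated molecules, by 4.1 kcal/mol. Next, in electronic energy in the gas phase, the change from B3LYP-D3(BJ)/def2-SVP to ωB97X-D/def2-TZVP//B3LYP-D3(BJ)/def2-SVP raises the barrier, counted from the separated molecules, by 7.8 kcal/mol.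

Where does the step lead? The step shows a reaction energy that comes to -69.7 kcal/mol in electronic energy between the minima at the two ends of the path at ωB97M-V/def2-TZVP//B3LYP-D3(BJ)/def2-SVP in the gas phase. It also shows a reaction energy that comes to -68.7 kcal/mol in electronic energy between the minima at the two ends of the path at B3LYP-D3(BJ)/def2-SVP in the gas phase. Its two sides show a reaction energy that comes to -75.2 kcal/mol in electronic energy between the separate, relaxed molecules of the two sides at ωB97M-V/def2-TZVP//B3LYP-D3(BJ)/def2-SVP in the gas phase. The blind forecast of -62.0 kcal/mol for the reaction energy in electronic energy between the separate, relaxed molecules of the two sides at ωB97M-V/def2-TZVP//B3LYP-D3(BJ)/def2-SVP in the gas phase was 13.2 kcal/mol too high.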